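Three bonds have to change in `Cl[Si:9]Cl.Clc1ccc([SiH3:1])cc1>>Clc1ccc([SiH2:1][SiH:9](Cl)Cl)cc1`: Si9-Si1 forms, Si9-H1 forms, and Si1-H1 breaks. What can be read off the drawing? Si9 begins with two chlorines and nothing else. Si1 begins with the ring that bears a chlorine and with three hydrogens, H1 among them. In the product, Si9 carries both chlorines, the former H1 and Si1, while Si1 keeps the ring and two hydrogens. As drawn, from left to right, this step is an insertion of a silylene into the Si-H bond of a hydrosilane.

A careful reader has to ask what the drawing leaves open. How high is the barrier between the two ends? How much energy separates those ends? And how far does each number depend on the level of theory that delivers it?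

Those numbers all use the same structures: the saddle point and the minima on both sides were optimised at B3LYP-D3(BJ)/def2-SVP, in the gas phase, and every other level is a single point on them. Before any barrier can be trusted, it has to be clear what it is counted from. Energies are given in electronic energy at B3LYP-D3(BJ)/def2-SVP in the gas phase and a barrier is counted from the complex of the two partners, unless something else is named.

What does the level of the geometry itself say about the climb? The calculation finds a barrier of 27.2 kcal/mol at B3LYP-D3(BJ)/def2-SVP in the gas phase, in electronic energy, above the complex of the two partners. And what about the two ends of the path? For these, the computed step has a reaction energy of -23.3 kcal/mol at B3LYP-D3(BJ)/def2-SVP in the gas phase, in electronic energy, between the minima at the two ends of the path.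

Now the sceptic's test: change one thing at a time. A single point at B3LYP-D3(BJ)/6-31G(d) changes the basis set alone. This step then comes out with a barrier of 26.9 kcal/mol at B3LYP-D3(BJ)/6-31G(d)//B3LYP-D3(BJ)/def2-SVP in the gas phase, in electronic energy, above the complex of the two partners. Its two ends are separated by a reaction energy of -24.5 kcal/mol at B3LYP-D3(BJ)/6-31G(d)//B3LYP-D3(BJ)/def2-SVP in the gas phase, in electronic energy, between the minima at the two ends of the path. How far has the barrier moved from the value at the level of the geometry? Going from B3LYP-D3(BJ)/def2-SVP to B3LYP-D3(BJ)/6-31G(d)//B3LYP-D3(BJ)/def2-SVP, in electronic energy in the gas phase, moves the barrier, counted from the complex of the two partners, by 0.3 kcal/mol: the two values count as about the same.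

Then comes B3LYP/6-31G(d), which keeps that basis set and has the other functional. What has to be known here is the same. The same structures now yield a barrier of 23.1 kcal/mol at B3LYP/6-31G(d)//B3LYP-D3(BJ)/def2-SVP in the gas phase, in electronic energy, above the complex of the two partners. Beside it stands a reaction energy of -28.9 kcal/mol at B3LYP/6-31G(d)//B3LYP-D3(BJ)/def2-SVP in the gas phase, in electronic energy, between the minima at the two ends of the path. And how far is this barrier from the value at the level of the geometry? Going from B3LYP-D3(BJ)/def2-SVP to B3LYP/6-31G(d)//B3LYP-D3(BJ)/def2-SVP, in electronic energy in the gas phase, lowers the barrier, counted from the complex of the two partners, by 4.1 kcal/mol.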